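`COC(OC)[C:2](=[CH2:1])[CH2:5][S@@:6](C)=[O:8]`

The ring to watch has five atoms: C1, C2, C5, S6 and O8. I draw it out as I would on a notebook page before planning any step around it. The step as drawn is `COC(OC)[C:2](=[CH2:1])[CH2:5][S@@:6](C)=[O:8]>>COC(OC)[C:2]([CH2:1][O:8][S:6]C)=[CH2:5]`. The step drawn here, read from left to right, is a [2,3]-sigmatropic rearrangement of an allylic sulfoxide or selenoxide (the Mislow-Evans type).

Read the left side atom by atom. C1 is a terminal methylene, double-bonded to C2. C2 carries a carbon with two methoxy groups, and C5, a methylene, ties C2 to S6. S6 holds a methyl group and is double-bonded to O8. On that side C1 and O8 are the two ends of a chain that runs C1, C2, C5, S6, O8, so a bond between them closes the ring.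

Now the right side. C1 carries O8, O8 carries S6, and C5 is the methylene end of the double bond. So one bond forms, C1-O8, and one breaks, C5-S6. C2-C5 rises to a double bond, C1-C2 drops to a single bond, and S6-O8 drops to a single bond. The carbon with the two methoxy groups stays on C2 on both sides, and the methyl group stays on S6. S6 is drawn as a stereocentre on the left and is no stereocentre on the right.

That is as far as the drawing goes. The rest has to come from the calculation. Unless something else is named, an energy here is an electronic energy at B3LYP-D3(BJ)/def2-SVP in the gas phase, and a barrier is counted from the minimum at the reactant end of the path. By bond order is meant the Wiberg bond order in the IAO basis, by charge the IAO charge. The path has a single stage.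

The two bonds I follow along the path are the new one at O8 and the one that is lost at S6. Look at C1-O8 and C5-S6: 51% into the stretch of the path in which the bonds change, the electronic energy at B3LYP-D3(BJ)/def2-SVP in the gas phase stands at 12.7 kcal/mol above the minimum at the reactant end of the path; C1-O8 is 2.06 Å long (bond order 0.37), C5-S6 is 2.51 Å long (0.35).

Where does the transition state lie? The transition state lies at 52% of the stretch of the path in which the bonds change.

How high is the climb to it? The step has a barrier of 12.7 kcal/mol in electronic energy above the minimum at the reactant end of the path at B3LYP-D3(BJ)/def2-SVP in the gas phase. Beside it stands a barrier of 25.1 kcal/mol in electronic energy above the minimum at the reactant end of the path at ωB97M-V/def2-TZVP//B3LYP-D3(BJ)/def2-SVP in the gas phase.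

Is this transition state early, central or late? Judged by how far the bond changes have come at the transition state, 48% on average (under 40% early, over 60% late), the transition state is central; the per cent of the stretch says where it lies on the way, which is another measure.

Then look at C1-O8 and C5-S6 once more: 73% into the stretch of the path in which the bonds change, the electronic energy at B3LYP-D3(BJ)/def2-SVP in the gas phase stands at 9.1 kcal/mol above the minimum at the reactant end of the path; C1-O8 is 1.75 Å long (bond order 0.66), C5-S6 is 2.67 Å long (0.17). At 73% of that stretch the path is not yet at its end: the energy there lies 15.9 kcal/mol above the minimum at the product end of the path. Overall the step has a -6.8 kcal/mol reaction energy in electronic energy between the minima at the two ends of the path at B3LYP-D3(BJ)/def2-SVP in the gas phase. A basis as small as def2-SVP describes oxidised sulfur poorly. B3LYP-D3(BJ)/def2-SVP puts this step's reaction energy too low: on the same geometries ωB97M-V/def2-TZVP gives +1.7 kcal/mol. By experiment, the equilibrium between an allylic sulfoxide and its sulfenate usually lies on the side of the sulfoxide.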